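`CC[S+:9]([CH2:5][CH3:1])[CH-:8]c1ccncc1`

A: One group differs, and it stands on C8. In `CC[S+:9]([CH-:8]c1ccncc1)[CH2:5][CH3:1]` that carbon carries a 4-pyridyl group, and in `CC[S+:9]([CH-:8]CC(C)C)[CH2:5][CH3:1]` it carries an isobutyl group. The pyridine ring joins C8 through a ring carbon, and the isobutyl group joins it through a methylene end. Everything else is shared: S9 bears a formal plus charge, C8 a formal minus charge, and two ethyl groups sit on S9.

B: What happens to those atoms?

A: For the 4-pyridyl member the step is `CC[S+:9]([CH2:5][CH3:1])[CH-:8]c1ccncc1>>[CH2:1]=[CH2:5].CC[S:9][CH2:8]c1ccncc1`, and for the isobutyl member it is `CC[S+:9]([CH2:5][CH3:1])[CH-:8]CC(C)C>>[CH2:1]=[CH2:5].CC[S:9][CH2:8]CC(C)C`. C5 and C1 belong to one ethyl group on S9. H1 moves from C1 to C8: H1-C8 forms, H1-C1 breaks, C5-S9 breaks, and C1-C5 rises to a double bond. The group that was changed sits directly on an atom that gains a bond, and S9 is its neighbour.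

B: What does the group on C8 do to the barrier? And what differs at the transition state, bond by bond?

A: For the energies, energies are given in electronic energy at ωB97M-V/def2-TZVP//B3LYP-D3(BJ)/def2-SVP in the gas phase and a barrier is counted from the reactant at its lowest located minimum, unless something else is named. In the calculation, from the isobutyl member to the 4-pyridyl member the barrier in electronic energy above the reactant at its lowest located minimum at ωB97M-V/def2-TZVP//B3LYP-D3(BJ)/def2-SVP in the gas phase goes up by 4.8 kcal/mol, from 20.3 kcal/mol to 25.1 kcal/mol. For the bonds and atoms that come next, the charges are IAO charges and the bond orders are of Wiberg's kind, in the IAO basis, at B3LYP-D3(BJ)/def2-SVP.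

B: Start on the changed carbon, with H1-C8 and its partner H1-C1.

A: H1-C1 and H1-C8 are about equally far along at the transition state of the isobutyl member, and H1-C1 and H1-C8 are about equally far along at the transition state of the 4-pyridyl member.

B: And C5-S9, the bond at the sulfur?

A: At the transition state of the isobutyl member, H1-C8 is less advanced than C5-S9, and at the transition state of the isobutyl member, C5-S9 is further along than H1-C1. Turning to the other group, at the transition state of the 4-pyridyl member, H1-C8 is less advanced than C5-S9, and C5-S9 is further along than H1-C1 at the transition state of the 4-pyridyl member.

B: How far has each step come overall?

A: The three forming and breaking bonds have made 36% of their change in bond order on average at the transition state of the isobutyl member, and the three forming and breaking bonds have made 41% of their change in bond order on average at the transition state of the 4-pyridyl member. On the position along the path, the transition state of the isobutyl member is early, while the transition state of the 4-pyridyl member is central. The two members are about the same in the charge on H1, the charge on C1 and the synchronicity, all at the transition state.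

B: Where does each step end?

A: Both end in two separate molecules, the alkene from C1 and C5 and a neutral sulfide. The reaction energy in electronic energy between the separate, relaxed molecules of the two sides at ωB97M-V/def2-TZVP//B3LYP-D3(BJ)/def2-SVP in the gas phase for the 4-pyridyl member, -16.3 kcal/mol, is higher than that for the isobutyl member, -25.9 kcal/mol.

B: And the barriers at the level used for the geometries?

A: The barrier in electronic energy above the reactant at its lowest located minimum at B3LYP-D3(BJ)/def2-SVP in the gas phase for the isobutyl member, 10.9 kcal/mol, is lower than that for the 4-pyridyl member, 15.3 kcal/mol.

B: Now the charges at the transition state, beginning with the carbon that bears the group.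

A: The charge on C8 at the transition state of the isobutyl member, -0.46 e, is more negative than that at the transition state of the 4-pyridyl member, -0.41 e. At the carbon leaving the sulfur, the charge on C5 at the transition state of the isobutyl member, -0.34 e, is more negative than that at the transition state of the 4-pyridyl member, -0.30 e. At the sulfur itself, the charge on S9 at the transition state of the isobutyl member, 0.43 e, is more positive than that at the transition state of the 4-pyridyl member, 0.37 e.

B: Does the charge on S9 at the transition state go along with the barrier in this pair?

A: In this pair the lower barrier in electronic energy above the reactant at its lowest located minimum at ωB97M-V/def2-TZVP//B3LYP-D3(BJ)/def2-SVP in the gas phase goes with the more positive charge on S9 at the transition state.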